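`COC(=O)[C:9]1=[C:1](c2ccco2)[N:3](C)[C:5](=[O:4])[C:8]1=[O:6]`

For N3-C5 and C5-C8, the two bonds that have to break, the drawing to read is `COC(=O)[C:9]1=[C:1](c2ccco2)[N:3](C)[C:5](=[O:4])[C:8]1=[O:6]>>COC(=O)[C:9](/[C:1](c1ccco1)=[N:3]/C)=[C:8]=[O:6].[C-:5]#[O+:4]`. The step drawn here, read from left to right, is a loss of carbon monoxide from a pyrrole-2,3-dione to an imidoylketene.

The reactant is built on a five-membered ring holding one nitrogen and four carbons. Going round it, C9 is double-bonded to C1, C1 is bonded to N3, N3 to C5, C5 to C8, and C8 back to C9. C5 carries O4 as a carbonyl oxygen and C8 carries O6 the same way, which puts two carbonyl groups side by side in the ring. N3 carries a methyl group. C1 carries a furan ring, joined through the furan carbon next to the furan oxygen. C9 carries a methyl ester, joined through the ester's carbonyl carbon.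

Breaking N3-C5 and C5-C8 frees C5, and C5 leaves with O4 as carbon monoxide, `[C-:5]#[O+:4]`. That small product is drawn with a triple bond between C5 and O4, a formal minus charge on C5 and a formal plus charge on O4. The other product, `C/[N:3]=[C:1](/[C:9](=[C:8]=[O:6])C(=O)OC)c1ccco1`, is an open chain in which N3, C1, C9 and C8 stand in that order. N3-C1 rises to a double bond, giving the imine part of the product. C9-C1 drops to a single bond. C8-C9 rises to a double bond, and C8 ends up double-bonded to both C9 and O6 as the central carbon of the ketene unit. No two atoms that were unbonded in the reactant are bonded in either product.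

By reaction energy is meant the difference between the separate, relaxed molecules of the two sides; both levels are run on one set of geometries, from B3LYP-D3(BJ)/def2-SVP; the energies are electronic, in the gas phase. This step's reaction energy reads 43.2 kcal/mol at B3LYP-D3(BJ)/def2-SVP and 33.1 kcal/mol at B3LYP-D3(BJ)/def2-TZVP: a shift of -10.1 kcal/mol. In this class, with 226 steps counted, shifts run from -9.6 kcal/mol to -8.5 kcal/mol in eight cases of ten, with a median of -9.1 kcal/mol; this step is among those counted and lies under that span. For a further step of this class, the class's rule gives its reaction energy at B3LYP-D3(BJ)/def2-TZVP as the one at B3LYP-D3(BJ)/def2-SVP less 9.1 kcal/mol, give or take 0.6 kcal/mol, that span's farthest reach from its median; it is the shift's spread that the margin measures: how near either level comes to the true value is another matter. Worked on this step, 43.2 kcal/mol less 9.1 kcal/mol makes 34.1 kcal/mol; the calculation at B3LYP-D3(BJ)/def2-TZVP has 33.1 kcal/mol, 1.0 kcal/mol away, outside the margin.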